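Bonds to break in `Fc1ccc([C:7]2=[CH:1][C@H:6]3O[C@@H:8]2[CH:9]=[CH:5]3)cc1>>Fc1ccc(-[c:7]2[cH:1][cH:6]o[cH:8]2)cc1.[CH:5]#[CH:9]`: C6-C5 and C8-C9. Nothing forms between atoms that start out unbonded; the remaining changes are changes of order, on C6-C1, C7-C8, C9-C5 and C1-C7.

As drawn, from left to right, this step is a retro-Diels-Alder loss of an alkyne from a 7-oxanorbornadiene to a furan.

The reactant is a single bicycle. C6 and C8 are the bridgeheads, each carrying one hydrogen, and the oxygen atom bridges them directly. Two carbon bridges link them as well. One runs from C6 through C1 and C7 to C8, with C1-C7 drawn as a double bond; the other runs from C6 through C5 and C9 to C8, with C9-C5 drawn as a double bond. The only substituent is a para-fluorophenyl group on C7. C7 therefore has no hydrogen, while C1, C5 and C9 have one hydrogen each. Counting rings as drawn: C6, C1, C7, C8, C9 and C5 make a six-membered carbon ring, and the oxygen bridge closes two five-membered rings, one through C1 and C7, the other through C5 and C9. Both bridgeheads are stereocentres as drawn. The reactant has no formal charges.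

One molecule gives two. The bridge of C5 and C9 leaves whole: C6-C5 and C8-C9 break, C9-C5 rises to a triple bond, and C5 and C9 each keep their hydrogen, which makes the alkyne. The five-membered ring of oxygen, C6, C1, C7 and C8 stays behind. In it C6-C1 and C7-C8 rise to double bonds and C1-C7 drops to a single bond. That ring is the new furan, with the para-fluorophenyl group on C7, one atom removed from the carbon next to oxygen. The two carbon-oxygen bonds stay in place, and the para-fluorophenyl ring takes no part in the bond changes as drawn.

Both barriers count from the reactant at its lowest located minimum, at B3LYP-D3(BJ)/def2-SVP, with geometries and harmonic frequencies of that level, as an ideal gas at 298.15 K and 1 atm; in this class one molecule passes through the saddle point. The Gibbs free energy of activation is the electronic barrier plus the changes in zero-point energy and thermal enthalpy, plus the entropy term, which is minus the temperature times the change in entropy. This reaction's barrier: 37.1 kcal/mol in electronic energy, 33.3 kcal/mol in free energy; the correction is -3.8 kcal/mol. One molecule keeps its translation and nearly all its rotation: the entropy term alone comes to -1.2 kcal/mol. 196 reactions of the class are counted: their median correction is -3.8 kcal/mol, and four of five run from -4.4 kcal/mol to -3.0 kcal/mol; here it lies inside that range. For a further reaction of the class: its electronic barrier less 3.8 kcal/mol, margin 0.8 kcal/mol: enough in at least four of five counted reactions. 37.1 kcal/mol less 3.8 kcal/mol leaves 33.3 kcal/mol; computed: 33.3 kcal/mol; the gap, 0.0 kcal/mol, lies inside the margin.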